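`COc1ccc([C:5]2=[CH:1][CH2:4][CH2:3]2)cc1>>COc1ccc([C:5]([CH:1]=[CH2:4])=[CH2:3])cc1`

`O=C(C(F)(F)F)[C:5]1=[CH:1][CH2:4][CH2:3]1>>O=C(C(F)(F)F)[C:5]([CH:1]=[CH2:4])=[CH2:3]`

The two reactions drawn here belong to one class: read from left to right, each is an electrocyclic ring opening of a cyclobutene.

Both reactions start from the same four-membered carbon ring and change it in the same way. Going round the ring, C5 is double-bonded to C1, C1 is bonded to C4, C4 to C3, and C3 back to C5. C1 carries one hydrogen, C4 and C3 are methylene carbons, and C5 carries the substituent. The one bond that breaks is C4-C3, the ring bond opposite the double bond. C1-C5 drops to a single bond, C4-C1 rises to a double bond, and C5-C3 rises to a double bond. The ring opens into a chain of four carbons running C4, C1, C5, C3.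

The one thing changed is the group on C5. In the 4-methoxyphenyl member, C5 is bonded to a benzene ring with a methoxy group at the position opposite C5. In the trifluoroacetyl member, C5 is bonded to a ketone carbonyl carbon that also carries a trifluoromethyl group. C5 is no end of the breaking bond, but it is bonded directly to C3, which is. Each product is a diene with the group on C5, one of the two inner carbons of the chain.

Which barrier is the lower is said only for gaps over 1.0 kcal/mol; a barrier means, for both members, the height above the reactant at its lowest located minimum; the kind of energy and the level stay the same throughout: electronic energy, at B3LYP-D3(BJ)/def2-SVP; both media use one set of geometries, optimised in the gas phase.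

In the gas phase, the 4-methoxyphenyl member has a barrier of 35.6 kcal/mol and the trifluoroacetyl member one of 34.1 kcal/mol: the trifluoroacetyl member has the lower barrier, by 1.5 kcal/mol.

In a conductor-like polarizable continuum model of toluene the calculation gives 35.5 kcal/mol for the 4-methoxyphenyl member and 33.9 kcal/mol for the trifluoroacetyl member; between the two lies a gap of 1.6 kcal/mol, the trifluoroacetyl member being the lower.

Between the gas phase and the conductor-like model of toluene the two barriers move by -0.1 kcal/mol (the 4-methoxyphenyl member) and -0.2 kcal/mol (the trifluoroacetyl member); taken as the trifluoroacetyl member's barrier less the 4-methoxyphenyl member's, the gap is -1.5 kcal/mol in the gas phase and -1.6 kcal/mol in the conductor-like model of toluene, a move of 0.1 kcal/mol.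

Taking the counted pairs of the class together, 177 pairs of 120 reactions, a gap moves by 0.1 kcal/mol in the median where a barrier moves by 0.1 kcal/mol (sizes alone), and by 0.2 kcal/mol or less in eight pairs of ten; of the 110 pairs whose gap is called in the gas phase, the order in the conductor-like model of toluene is the same in 108, the reverse in none and too close to call in 2; this pair is among those counted.

Turning to a further pair of the class, the gap in the conductor-like model of toluene is estimated as the gap in the gas phase, plus or minus 0.2 kcal/mol in eight cases of ten; the barriers themselves move no further in this class: 0.1 kcal/mol in the median against 0.1 kcal/mol; how true the continuum model is lies outside these numbers.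

Here the gap moves by 0.1 kcal/mol, which is within the allowance of 0.2 kcal/mol; the trifluoroacetyl member has the lower barrier in the gas phase and in the conductor-like model of toluene alike: the order holds.

How often such an estimate holds was counted on some computed cases of the class; for further cases it may hold less often.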